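In `C=C[N:4](O)[O:5][CH:2]=C>>C=C[N+:4](O)([O-:5])[CH:2]=C`, the bond to be made is N4-C2 and the bond to be broken is C2-O5. What changes in this step is this: a carbon-nitrogen bond forms and a carbon-oxygen bond breaks; the class of this step holds steps that start from one molecule, taken from two public data sets and computed anew, that share one pattern of such changes with it. The sorting looks at the changing bonds and at which of them share an atom, at nothing beyond in the molecule; the members hold up to 10 non-hydrogen atoms.

The reactant is an open-chain molecule of seven non-hydrogen atoms: four carbons, one nitrogen and two oxygens. It carries no formal charge and holds no ring. Its nitrogen, N4, has three neighbours, each joined by a single bond: a vinyl group, a hydroxy group and O5. That vinyl group is attached through its inner carbon, which carries no label. O5 has two neighbours, N4 and C2, which places it between the nitrogen and a second vinyl group. C2 is the inner carbon of this second vinyl group; it bears one hydrogen and a double bond to a terminal methylene carbon. The three reacting atoms are N4, O5 and C2, and at the saddle point they form a ring of three atoms. In the product, the second vinyl group stands on N4 through C2, and N4 has four neighbours: two vinyl groups, the hydroxy group and O5. N4 bears a formal positive charge. O5 is now terminal, with N4 as its one neighbour, and bears a formal negative charge.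

In this class one molecule passes through the saddle point; its barriers here are measured from the minimum at the reactant end of the path, at B3LYP-D3(BJ)/def2-SVP, on that level's own geometries and harmonic frequencies, the gas ideal at 1 atm, 298.15 K. The Gibbs free energy of activation is the electronic barrier plus the changes in zero-point energy and thermal enthalpy, plus the entropy term, which is minus the temperature times the change in entropy. The electronic barrier of this step, 50.3 kcal/mol, becomes 50.4 kcal/mol in free energy: the correction amounts to +0.1 kcal/mol. Taken alone the entropy term amounts to +2.0 kcal/mol; with one molecule, translation is kept and rotation nearly so, and what changes is vibration. In the 111 steps counted for this class the median correction is -1.6 kcal/mol, four in five from -2.4 kcal/mol to -0.5 kcal/mol; this step's correction lies over that range. The rule to carry over: electronic barrier less 1.6 kcal/mol gives the barrier in free energy, within 1.1 kcal/mol for at least four in five counted steps. Tried on this step: 50.3 kcal/mol with 1.6 kcal/mol taken off comes to 48.7 kcal/mol; the calculation gives 50.4 kcal/mol: 1.7 kcal/mol off, outside the margin.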